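Notes to self on a fragmentation. Start from the drawing: `C[CH2:8][NH:4][CH2:5][CH:7](C)O`, plain `CCNCC(C)O`, is a secondary amine. N4 carries an ethyl arm, whose carbon next to nitrogen is C8 with the hydrogen H8 on it, and a second arm that runs from N4 through the methylene C5 to the carbinol carbon C7, which holds a methyl group and the hydroxyl group. The products are `C/[CH:8]=[NH+:4]/[CH2-:5]` and `C[CH2:7]O`. Whole thing: `C[CH2:8][NH:4][CH2:5][CH:7](C)O>>C/[CH:8]=[NH+:4]/[CH2-:5].C[CH2:7]O`.

Reading the changes off the two sides: C7-C5 breaks, C8-H8 breaks, and C7-H8 forms. So H8 travels from C8 to C7 while C7 lets go of C5, and C7 leaves with its hydroxyl group as ethanol. What stays is the fragment C8, N4, C5, drawn with a positive nitrogen and a negative C5. C8-N4 rises to a double bond in the drawing. The atoms H8, C8, N4, C5 and C7 close the loop, a ring of five atoms at the transition state.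

I want numbers for the saddle point before touching this molecule's own calculation. That calls for relatives. What makes the relatives one class?

What makes these reactions one class: C7-H8 forms, C7-C5 and C8-H8 break, and C5-N4 and C8-N4 change their bond order; one reactant molecule; the RGD1 data set, computed anew at B3LYP-D3(BJ)/def2-SVP. Nothing else is shared by rule. The numbers of the class are counted over 43 of the reactions of this class from the RGD1 data set that we have computed anew, each with a path of our own that joins its two ends.

Lengths come before energies. How far apart do the breaking carbons sit at these saddle points? The statistics have a median C7-C5 length of 2.60 Å at the transition states of the class. For the hydrogen's old bond there is a median C8-H8 length of 1.36 Å, with a 10th-percentile C8-H8 length of 1.31 Å. For its new bond I only noted the upper end, a 90th-percentile C7-H8 length of 1.53 Å.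

Now the transfer to my case. For the carbon-carbon bond, the class card's estimate of 2.60 Å for C7-C5 at the transition state, made without this reaction, came out 0.06 Å too short. For the bond that takes up the hydrogen, the class card's estimate of 1.47 Å for C7-H8 at the transition state, made without this reaction, came out 0.03 Å too short. For the bond that gives it up, the class card's estimate of 1.36 Å for C8-H8 at the transition state, made without this reaction, came out 0.04 Å too long. The optimised saddle point itself has 1.50 Å for C7-H8 and 2.66 Å for C7-C5 and 1.32 Å for C8-H8 at the transition state.

How far has the breaking gone in the two bonds? One definition for that: by bond order is meant the Wiberg bond order in the IAO basis, at B3LYP-D3(BJ)/def2-SVP. By that measure, at the transition state, C8-H8 is less advanced than C7-C5. As for where the saddle point lies along the path, the transition state is central.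

Then the energies. The convention, stated once: unless something else is named, an energy here is an electronic energy at ωB97M-V/def2-TZVP on geometries from B3LYP-D3(BJ)/def2-SVP in the gas phase, and a barrier is counted from the minimum at the reactant end of the path.

How high does the class sit? My anchor is a median barrier of the class of 83.9 kcal/mol in electronic energy above the minimum at the reactant end of the path. Toward the bottom of the spread stands a 10th-percentile barrier of the class of 74.2 kcal/mol.

What does that give for this amino alcohol, and how good was it? In the check, the class card's estimate of 83.9 kcal/mol for the barrier in electronic energy above the minimum at the reactant end of the path at ωB97M-V/def2-TZVP//B3LYP-D3(BJ)/def2-SVP in the gas phase, made without this reaction, came out 2.8 kcal/mol too low. How reliable is this way of estimating over the set? The test finds a mean absolute error of 5.2 kcal/mol for the card's own estimate of the barrier in electronic energy (the median of the other members), each member left out in turn.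

Last, this reaction's own values. Between the two ends of the path the calculation gives a reaction energy of 48.2 kcal/mol in electronic energy between the minima at the two ends of the path at ωB97M-V/def2-TZVP//B3LYP-D3(BJ)/def2-SVP in the gas phase. The climb to the saddle point comes out as a barrier of 86.7 kcal/mol in electronic energy above the minimum at the reactant end of the path at ωB97M-V/def2-TZVP//B3LYP-D3(BJ)/def2-SVP in the gas phase.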